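A: Start with what the forecaster could see. It had the epoxide `OCC[C@H:1]1[CH2:2][O:7]1`, the product `[CH-]=[O+]CCCO`, the list of bonds that change, and the method. It had no energy, no length and no geometry of the saddle point.

B: And what do the drawn structures say on their own?

A: C1, C2 and O7 make up the three-membered ring. C1 bears the hydroxyethyl chain. The ring bond C1-C2 breaks. H2 leaves C2, so C2-H2 breaks and C1-H2 forms. In the product O7 is drawn with a positive charge and C2 with a negative one. The reacting atoms C1, C2 and H2 form a ring of three.

B: How did the forecaster get from there to a barrier?

A: The forecaster reasoned that a product with separated charges should lie high above the closed ring. It thought that the gas phase would offer nothing to stabilize those charges. The forecaster judged that the alkyl chain would help only weakly, and that the remote hydroxyl group would be too distant to take part. It expected nothing on C2 to steady the negative charge apart from the neighbouring oxygen. From all this it expected a very high barrier.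

B: And the geometry?

A: The forecaster reasoned that the transition state should look like the product. It expected C1-C2 to be stretched beyond a normal single bond. It pictured H2 roughly midway in its transfer, with the new bond to C1 still expected to be long.

B: Then the calculation. What does the saddle point look like?

A: The calculation gives lengths of 1.17 Å for C1-H2 and 1.59 Å for C2-H2 and 1.90 Å for C1-C2 at the transition state. For reference, the ring starts with C1-C2 measuring 1.47 Å at the reactant end of the path and C2-H2 measuring 1.10 Å. The mode that carries the system over has a single imaginary frequency of 451i cm-1, and of the stretching of the three forming and breaking bonds in the imaginary mode, C2-H2 makes up 83%.

B: How far have the bonds changed there?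

A: A word on definitions: the charges are IAO charges and the bond orders are of Wiberg's kind, in the IAO basis, at B3LYP-D3(BJ)/def2-SVP. The calculation finds that C1-H2 has made 73% of its change in bond order at the transition state, and that C1-C2 has made 69% of its change in bond order. Over the set, the three forming and breaking bonds have made 73% of their change in bond order on average. It also gives a synchronicity of 0.97 at the transition state, and the path has a single stage.

B: Does charge build up on C2 by that point?

A: The calculation gives a charge of -0.06 e on C2 at the reactant end of the path and then a charge of -0.11 e on C2 at the transition state.

B: Now the energies. Under which convention?

A: For the energies, what follows is electronic energy at M06-2X/def2-TZVP on geometries from B3LYP-D3(BJ)/def2-SVP in the gas phase wherever nothing else is named, with each barrier counted from the minimum at the reactant end of the path. The calculation gives a barrier of 80.0 kcal/mol in electronic energy above the minimum at the reactant end of the path at M06-2X/def2-TZVP//B3LYP-D3(BJ)/def2-SVP in the gas phase. For the whole step it gives a reaction energy of 50.3 kcal/mol in electronic energy between the minima at the two ends of the path at M06-2X/def2-TZVP//B3LYP-D3(BJ)/def2-SVP in the gas phase.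

B: Take the guesses one by one. The height?

A: On the height, the blind forecast of 62.0 kcal/mol for the barrier in electronic energy above the minimum at the reactant end of the path at M06-2X/def2-TZVP//B3LYP-D3(BJ)/def2-SVP in the gas phase came out 18.0 kcal/mol too low.

B: The place of the saddle point on the path?

A: On that, the blind forecast that the transition state would be late holds: the transition state is late.

B: The bond to the migrating hydrogen?

A: There, the blind forecast of 1.35 Å for C1-H2 at the transition state came out 0.18 Å too long.

B: And the ring bond?

A: For the ring bond, the forecast of 2.05 Å for C1-C2 came out 0.15 Å too long, which counts as a hit.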